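`O[CH:9]1[CH:2]=[CH:1][NH:5][NH:6]1`

Two bonds have to break here, C9-C2 and N5-C1, and nothing new has to form. The starting molecule is `O[CH:9]1[CH:2]=[CH:1][NH:5][NH:6]1`, a ring of five atoms as drawn: C9 carries the hydroxyl group and is joined to C2 and to N6, C2 is double-bonded to C1, C1 is joined to N5, and N5 is joined to N6. Cut the ring at those two places and it comes apart into two fragments. One is `[CH:1]#[CH:2]`, made of C1 and C2 alone, in which C1-C2 rises to a triple bond. The other is `[H]/[N:5]=[NH+:6]\[CH-:9]O`, the chain of N5, N6 and C9 with the hydroxyl group still on C9, in which N5-N6 rises to a double bond, drawn with a positive formal charge on N6 and a negative one on C9. The reacting atoms form a ring of five atoms at the transition state.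

That is all the drawings tell. A sceptic wants to know several things they leave open. How stretched are the two breaking bonds at a given place on the way, and what does that place cost in energy? Where along the way does the transition state lie? Has one of the two bonds gone further than the other there? How high is the barrier?

Before any number can be read, its meaning has to be fixed. For the energies, the level is B3LYP-D3(BJ)/def2-SVP in the gas phase and the energies are given in electronic energy, unless something else is named; a barrier is counted from the minimum at the reactant end of the path. For the bonds, the bond orders are of Wiberg's kind, in the IAO basis and the charges are IAO charges.

Now the walk from the reactant end. The thing to look at is the pair of bonds that hold C1 and C2 to the remainder of the ring, and the calculation finds that at 24% of the stretch of the path in which the bonds change the electronic energy at B3LYP-D3(BJ)/def2-SVP in the gas phase is 38.5 kcal/mol above the minimum at the reactant end of the path, with C9-C2 at 1.76 Å (bond order 0.85), N5-C1 at 1.79 Å (0.86).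

What has to be known next is whether the way out has any pause in it. As computed, the path has a single stage.

Then comes the question of the top. On its position, the transition state comes at 68% of the stretch of the path in which the bonds change. Measured against the bonds themselves, judged by how far the bond changes have come, the transition state is late. And which of the two cuts has gone further at that place? In the optimised saddle point, at the transition state, N5-C1 and C9-C2 are about equally far along.

How high is that top? The path's own answer is a barrier in electronic energy above the minimum at the reactant end of the path at B3LYP-D3(BJ)/def2-SVP in the gas phase that comes to 76.9 kcal/mol. A sceptic asks at once whether a second treatment of the same geometry tells something else, and the single-point energy yields a barrier in electronic energy above the minimum at the reactant end of the path at ωB97M-V/def2-TZVP//B3LYP-D3(BJ)/def2-SVP in the gas phase that comes to 81.7 kcal/mol.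

One question remains. What is left of the two bonds, and where does the energy stand, once the fragments have come apart? The place to look is the product end of the stretch, again at the distances from C2 to C9 and from C1 to N5: at 100% of the stretch of the path in which the bonds change the electronic energy at B3LYP-D3(BJ)/def2-SVP in the gas phase is 72.0 kcal/mol above the minimum at the reactant end of the path, with C9-C2 at 2.75 Å (bond order 0.06), N5-C1 at 2.66 Å (0.07).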